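`C/[N+:1]([O-:2])=[CH:7]/C1CC1.O=C1OC[CH:3]=[CH:9]1`

A methyl group on N1 and a cyclopropyl group on C7 are the substituents of the nitrone in `C/[N+:1]([O-:2])=[CH:7]/C1CC1.O=C1OC[CH:3]=[CH:9]1>>C[N:1]1[O:2][C@@H:9]2C(=O)OC[C@@H:3]2[C@@H:7]1C1CC1`. As drawn, from left to right, this step is a 1,3-dipolar cycloaddition of a nitrone to an alkene. N1 carries the formal positive charge and O2 the formal negative charge, and C7, doubly bonded to N1, holds one hydrogen. The alkene partner is a five-membered lactone whose ring double bond joins C3 and C9, each with one hydrogen. C9 is bonded to the carbonyl carbon of the lactone, and C3 to the ring methylene, which is attached to the ring oxygen. In the step, C7-C3 forms and O2-C9 forms. C7-N1 drops to a single bond, and C3-C9 drops to a single bond. The product has a new five-membered ring of N1, O2, C9, C3 and C7, which shares C3-C9 with the lactone, and neither N1 nor O2 carries a formal charge there. C3, C7 and C9 are drawn as stereocentres with defined configuration. Nothing was optimised in a solvent model: the gas-phase geometries are kept, and the energy in such a model is computed on them as they are; as its zero a barrier has the separated molecules; the level is B3LYP-D3(BJ)/def2-SVP throughout, and the kind of energy is electronic. In the gas phase this step's barrier is 9.2 kcal/mol; in a conductor-like polarizable continuum model of toluene it is 10.6 kcal/mol, and the shift is +1.4 kcal/mol. In the class as counted, 489 steps, this change of medium moves the barrier by +1.6 kcal/mol in the median; +0.9 kcal/mol to +2.4 kcal/mol covers eight of ten steps; this step, itself counted, lies within that span. With a further step of the class in view, add 1.6 kcal/mol to its barrier in the gas phase to estimate the one in the conductor-like model of toluene, in most cases within 0.8 kcal/mol, the farthest that the span runs from its median; the margin speaks of the shift alone and leaves open whether the continuum model is right. With this step's own numbers the rule reads 9.2 kcal/mol plus 1.6 kcal/mol, or 10.8 kcal/mol; the barrier computed in the conductor-like model of toluene is 10.6 kcal/mol; the gap, 0.2 kcal/mol, lies inside the margin; without the 1.6 kcal/mol of the rule the gap is 1.4 kcal/mol.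

How often such an estimate holds was counted on some computed cases of the class; for further cases it may hold less often.

The transition state computed for this step is the exo one; the endo one lies lower in energy.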